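The reactant end of the path holds the two molecules on the left of `CC[C:7](=[C:1]=[O:9])[C:4](C)=[O:8].CO[C:6]#[CH:3]>>CC[c:7]1[c:1](=[O:9])[c:6](OC)[cH:3][o:8][c:4]1C`. The step drawn here, read from left to right, is a [4+2] cycloaddition of an alpha-oxoketene with an alkyne to a 4H-pyran-4-one.

In the alpha-oxoketene, C7 carries the ethyl group and is double-bonded to C1, and C1 is double-bonded to O9. C7 also bears C4, which has a methyl group and the carbonyl oxygen O8. The alkyne has the triple bond C3-C6: C6 carries the methoxy group and C3 carries a hydrogen. At this end of the path, O8 and C3 are unbonded, and so are C1 and C6.

The product as drawn is a six-membered ring with one oxygen in it, and it bears a methyl, an ethyl and a methoxy group. Around that ring run O8, C4, C7, C1, C6 and C3. Two bonds form, O8-C3 and C1-C6, and they close the ring. Each end of the alkyne takes one new partner: C6 is joined to C1, and C3 is joined to O8. C3 keeps its hydrogen, and C1 keeps O9 as a carbonyl oxygen. In the drawn product, O8-C4 drops to a single bond, C7-C1 drops to a single bond, and C4-C7 rises to a double bond. C3-C6, a triple bond on the left, is a double bond on the right.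

Bond orders are Wiberg bond orders in the IAO basis and charges are IAO charges. Unless something else is named, an energy here is an electronic energy at B3LYP-D3(BJ)/def2-SVP in the gas phase, and a barrier is counted from the complex of the two partners.

On the climb, the atoms to look at are O8 and C3, and C1 and C6. In the calculation, at 24% of the stretch of the path in which the bonds change the electronic energy at B3LYP-D3(BJ)/def2-SVP in the gas phase is 22.8 kcal/mol above the complex of the two partners, with O8-C3 at 2.25 Å (bond order 0.13), C1-C6 at 2.18 Å (0.22).

Where does the transition state lie? The transition state lies at 33% of the stretch of the path in which the bonds change.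

How high does it stand? The climb comes out as a barrier of 23.8 kcal/mol in electronic energy above the complex of the two partners at B3LYP-D3(BJ)/def2-SVP in the gas phase. Right beside it stands a barrier of 29.9 kcal/mol in electronic energy above the complex of the two partners at ωB97M-V/def2-TZVP//B3LYP-D3(BJ)/def2-SVP in the gas phase.

How far have the two forming bonds come at the transition state? The two forming bonds have made 25% of their change in bond order at the transition state, on average: by that measure (under 40% early, over 60% late) it is early; where it lies on the way, in per cent of the stretch, is another measure. The path runs in one stage.

On the other side of the saddle point, the bonds to look at are again O8-C3 and C1-C6. In the computed path, at 76% of the stretch of the path in which the bonds change the electronic energy at B3LYP-D3(BJ)/def2-SVP in the gas phase is 11.6 kcal/mol below the complex of the two partners, with O8-C3 at 1.73 Å (bond order 0.82), C1-C6 at 1.58 Å (0.89). The point at 76% of that stretch is not the path's end: its energy stands 52.6 kcal/mol above the minimum at the product end of the path. Computed from end to end, the path has a reaction energy of -64.2 kcal/mol in electronic energy between the minima at the two ends of the path at B3LYP-D3(BJ)/def2-SVP in the gas phase.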